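The forecaster thought first of activation: neither reacting molecule would bring any strong electronic help to the step. The reaction as drawn is `CC(C)/[CH:9]=[S+:8]/[O-:7].C1CC([CH:1]=[CH2:5])C1>>CC(C)[C@@H:9]1[S:8][O:7][C@@H:1](C2CCC2)[CH2:5]1`. As drawn, from left to right, this step is a 1,3-dipolar cycloaddition of a sulfine (a thiocarbonyl oxide) to an alkene. Partner A is `CC(C)/[CH:9]=[S+:8]/[O-:7]`, which bears O7, S8 and C9, and partner B is `[CH2:5]=[CH:1]C1CCC1`, which bears C1 and C5.

Partner A carries an isopropyl group on C9, and S8 stands between C9 and O7, with the formal positive charge on S8 and the formal negative charge on O7. Partner B is a vinyl group on a four-membered ring: C5 is the terminal alkene carbon, and C1 is the alkene carbon bonded to that ring. The new bonds C9-C5 and O7-C1 form, while C9-S8 and C5-C1, both drawn double, each drops to a single bond. The drawn product holds a five-membered ring of C9, S8, O7, C1 and C5.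

The forecaster assumed that a plain alkyl-substituted alkene and a sulfine bearing only an alkyl group would form no strong pairing. The forecaster reasoned that the step would rest on the intrinsic reactivity of the sulfur-oxygen unit, which it thought moderate. It expected some extra cost from the isopropyl group during the approach. The forecaster inferred a barrier a little above what a more polarized dipole would give. For the geometry, the forecaster thought C9 and C5 would meet readily as two soft, polarizable centres, with C5 an open terminal carbon. It expected O7-C1 to be fairly short as well, given a small oxygen end and an intrinsically short oxygen-carbon bond. The forecaster concluded that such a barrier and a fairly exothermic ring closure would put the transition state midway along the path.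

The calculation supplies the path itself. The path has a single stage, and the saddle point carries a single imaginary frequency of 384i cm-1. Its reacting atoms form a ring of five atoms, on the exo path. How long are the forming bonds there? The optimised structure has C9-C5 measuring 2.17 Å at the transition state. The forecast of 2.25 Å for C9-C5 was 0.08 Å too long, which counts as a hit. For the second forming bond, the same structure has O7-C1 measuring 2.27 Å. The forecast of 2.05 Å for O7-C1 was 0.22 Å too short. Once the ring has closed, the computed geometry has C9-C5 measuring 1.54 Å at the product end of the path and O7-C1 measuring 1.42 Å. The motion across the saddle point can also be divided between the two bonds. Of the stretching of the two forming bonds in the imaginary mode, C9-C5 makes up 65%. Of the stretching of the two forming bonds in the imaginary mode, O7-C1 makes up 35%.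

How far have the bonds changed at the saddle point? For this question, by bond order is meant the Wiberg bond order in the IAO basis, by charge the IAO charge, at B3LYP-D3(BJ)/def2-SVP. The forming ring shows a C9-C5 bond order of 0.40 at the transition state and an O7-C1 bond order of 0.27. The three bonds of partner A and partner B that give up order stand at a C9-S8 bond order of 1.31, a C5-C1 bond order of 1.53 and an S8-O7 bond order of 1.14. Expressed as progress, C9-C5 has made 40% of its change in bond order, and O7-C1 has made 28% of its change in bond order. On average the two forming bonds stand at 34% of their change in bond order. The blind forecast that the transition state would be central does not hold: this is an early transition state.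

Electrons also pass between the two partners. At the saddle point, partner A has taken up 0.10 e of charge at the transition state, and partner B has given up 0.10 e of charge at the transition state. Of the two frontier pairings, the gap from the HOMO of partner B to the LUMO of partner A at B3LYP-D3(BJ)/def2-SVP, 5.0 eV, is smaller than the gap from the HOMO of partner A to the LUMO of partner B at B3LYP-D3(BJ)/def2-SVP, 6.9 eV.

The energies come next. Energies are given in electronic energy at ωB97M-V/def2-TZVP//B3LYP-D3(BJ)/def2-SVP in the gas phase, unless something else is named, and a barrier is counted from the separated molecules. Bending the partners into their saddle-point shapes has a price, and the electronic distortion energy of partner A at B3LYP-D3(BJ)/def2-SVP in the gas phase, 13.6 kcal/mol, is larger than that of partner B, 6.3 kcal/mol. Opposite this stands an electronic interaction energy of -12.7 kcal/mol between the two distorted partners at the transition state at B3LYP-D3(BJ)/def2-SVP in the gas phase. For the whole step, the calculation has a reaction energy of -37.9 kcal/mol in electronic energy between the separate, relaxed molecules of the two sides at ωB97M-V/def2-TZVP//B3LYP-D3(BJ)/def2-SVP in the gas phase.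

The surrounding medium is the next question. Going from the gas phase to the SMD (solvation model based on density) continuum model of acetonitrile at B3LYP-D3(BJ)/def2-SVP, in electronic energy, raises the barrier, counted from the separated molecules, by 1.6 kcal/mol. Going from the gas phase to the SMD (solvation model based on density) continuum model of toluene at B3LYP-D3(BJ)/def2-SVP, in electronic energy, raises the barrier, counted from the separated molecules, by 1.4 kcal/mol.

The last question is the height of the saddle point in the gas phase across the methods. With the saddle point and the minima on both sides kept as optimised at B3LYP-D3(BJ)/def2-SVP, the barrier in electronic energy above the separated molecules in the gas phase comes to 7.3 kcal/mol at B3LYP-D3(BJ)/def2-SVP, 15.6 kcal/mol at B3LYP-D3(BJ)/def2-TZVP, 7.1 kcal/mol at PBE0-D3(BJ)/def2-SVP, 14.7 kcal/mol at PBE0-D3(BJ)/def2-TZVP and 18.2 kcal/mol at ωB97M-V/def2-TZVP. The blind forecast of 21.0 kcal/mol for the barrier in electronic energy above the separated molecules at ωB97M-V/def2-TZVP//B3LYP-D3(BJ)/def2-SVP in the gas phase was 2.8 kcal/mol too high.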